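`Clc1ccc(/[CH:4]=[CH:7]/[CH2:6][O:1][C:9](C(Cl)(Cl)Cl)=[NH:5])cc1`

N5-C4 is the bond to be made and O1-C6 the bond to be broken in `Clc1ccc(/[CH:4]=[CH:7]/[CH2:6][O:1][C:9](C(Cl)(Cl)Cl)=[NH:5])cc1>>Clc1ccc([C@@H:4]([NH:5][C:9](C(Cl)(Cl)Cl)=[O:1])[CH:7]=[CH2:6])cc1`. The step drawn here, read from left to right, is a [3,3]-sigmatropic rearrangement of an allylic imidate to an amide (the Overman type). The reactant is an allylic trichloroacetimidate. Its allyl chain runs through C6, C7 and C4: C6 is a methylene carbon bonded to O1, C7 bears one hydrogen, and C4 bears one hydrogen and a para-chlorophenyl ring. C7 and C4 share a double bond, drawn trans. O1 links C6 to C9, the carbon of the imidate unit. C9 carries a trichloromethyl group and a double bond to N5, and N5 carries one hydrogen. In the reactant, N5 and C4 share no bond: C9, O1, C6 and C7 stand between them along the chain. At the saddle point the reacting atoms O1, C6, C7, C4, N5 and C9 form a ring of six atoms, a chair. Beside the bond that forms and the bond that breaks, four bonds change their order. C9-O1 rises to a double bond and N5-C9 drops to a single bond, while C6-C7 rises to a double bond and C7-C4 drops to a single bond. The product is a secondary trichloroacetamide, in which C4 now bears N5, its hydrogen, the para-chlorophenyl ring and a vinyl group, and is drawn as a single stereoisomer. The ring and the trichloromethyl group stay bonded as they were, to C4 and to C9. Barriers from the reactant at its lowest located minimum, in electronic energy, in the gas phase, on geometries optimised at B3LYP-D3(BJ)/def2-SVP. At B3LYP-D3(BJ)/def2-SVP this step's barrier is 29.3 kcal/mol, at ωB97M-V/def2-TZVP 35.0 kcal/mol: a move by +5.7 kcal/mol. That move has a median of +5.6 kcal/mol in its class (122 steps computed alike) and runs from +4.3 kcal/mol to +6.9 kcal/mol in eight of ten: this step lies inside that span. Add the class's median to a barrier at B3LYP-D3(BJ)/def2-SVP: in eight of ten or more of these steps the sum lay within 1.3 kcal/mol of the barrier at ωB97M-V/def2-TZVP; on a next step of the class allow for as much. On this step itself 29.3 kcal/mol with the median added gives 34.9 kcal/mol, 0.1 kcal/mol from the 35.0 kcal/mol at ωB97M-V/def2-TZVP: within that allowance; without the median added the miss is 5.7 kcal/mol; this step is one of the 122 steps counted.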